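`CC(=O)[C:3]#[N+:8][O-:5].COB(OC)[CH:6]=[CH2:1]`

An acetyl group sits on C3 and a dimethoxyboryl group sits on C6 in the reaction as drawn: `CC(=O)[C:3]#[N+:8][O-:5].COB(OC)[CH:6]=[CH2:1]>>COB(OC)[C@H:6]1[C:3](C(C)=O)=[N:8][O:5][CH2:1]1`. C3 is the carbon of a nitrile oxide, joined by a triple bond to N8, and N8 carries O5. The carbonyl carbon of the acetyl group stands directly on C3, and neither that carbon nor its oxygen bears a label. The boron stands directly on C6, and with its two methoxy groups it stays outside the reacting atoms. C1 is a methylene end with nothing on it but hydrogens.

What charges are drawn on these atoms? The nitrile oxide carries a formal positive charge on N8 and a formal negative charge on O5, and the molecule as a whole is neutral. The vinyl partner carries no formal charge: C6 and C1 are joined by a double bond, and the boron is bonded to C6 and to the two oxygens of the methoxy groups.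

Which atoms of one partner meet which of the other? The nitrile oxide offers its two ends, C3 and O5, with N8 between them. The vinyl partner offers C6 and C1. The product as drawn settles it: C3 is bonded to C6, and O5 is bonded to C1.

What happens to the bonds? Two bonds form, C3-C6 and O5-C1. C3-N8 drops to a double bond, and C6-C1 drops to a single bond, all in the same step. N8-O5 is drawn as a single bond on both sides of the arrow. At the saddle point the reacting atoms form a ring of five atoms.

What does the product look like? The ring as drawn has five members: C6, C3, N8, O5 and C1, in that sequence. C3 keeps the acetyl group and has a double bond to N8. C6 keeps the dimethoxyboryl group and its one hydrogen, and it is a stereocentre as drawn. C1 is a methylene bonded to O5 and C6. The formal charges on N8 and O5 are gone.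

Each number in a solvent rests on single points at the gas-phase geometries, in electronic energy at B3LYP-D3(BJ)/def2-SVP, and is set against the gas phase; the barrier is counted from the complex of the two partners; up to 0.5 kcal/mol counts as about the same. The calculation gives a barrier of 10.6 kcal/mol in the gas phase. In kcal/mol, acetonitrile moves the barrier up 0.2 in the conductor-like model and up 0.2 in SMD, toluene up 0.1 and up 0.2: none by more than 0.5, so all four count as about the same as in the gas phase. Charges are IAO charges.

The labelled atoms are C3, N8 and O5 of the nitrile oxide and C6 and C1 of the vinyl partner: at them C3-C6 and O5-C1 form, C3-N8 drops to a double bond and C6-C1 drops to a single bond. Signs aside, the labelled atoms bear 0.22 e less charge at the transition state than at the reactant end of the path. Of every 100 of the 7,221 steps computed alike whose labelled atoms bear over 0.10 e less charge, signs aside, at the transition state, acetonitrile in the conductor-like model lowers the barrier in 31, leaves it about the same in 37 and raises it in 32: this step is one of the 37 with about the same barrier; in SMD acetonitrile leaves this step's barrier about the same.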